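`[CH:5]#[N+:3][S-:4].C[C:1](C)=[CH:2]c1ccccc1`

Two methyl groups sit on C1 of the alkene `C[C:1](C)=[CH:2]c1ccccc1` and a phenyl group sits on C2, while the nitrile sulfide `[CH:5]#[N+:3][S-:4]` carries one hydrogen on C5 and has N3 between C5 and S4: `[CH:5]#[N+:3][S-:4].C[C:1](C)=[CH:2]c1ccccc1>>C[C:1]1(C)[CH:5]=[N:3][S:4][C@@H:2]1c1ccccc1`. The new bonds are C5-C1 and S4-C2. C1-C2 drops to a single bond, and C5-N3 is drawn triple on the left and double on the right. The product `CC1(C)C=NS[C@@H]1c1ccccc1` holds a five-membered ring. The step drawn here, read from left to right, is a 1,3-dipolar cycloaddition of a nitrile sulfide to an alkene.

From the structures one would expect the partners to couple readily. The forecaster reasoned that the methyl groups should make the alkene electron-rich and that the sulfur end should be soft and polarizable. The forecaster thought that the methyl groups on C1 would press against the incoming dipole. It expected the phenyl group on C2 to help by carrying partial positive or radical character. The forecaster concluded that the cost at C1 would push the barrier above that of an alkene free of those methyl groups. The forecaster argued that two new single bonds would take the place of two pi bonds and that the nitrile sulfide would enter as a high-energy species. It expected a strongly downhill step. It expected the lost conjugation of the phenyl group and the new quaternary centre at C1 to temper that release.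

The first question is how high the saddle point lies above the two molecules. Unless something else is named, an energy here is an electronic energy at ωB97M-V/def2-TZVP on geometries from B3LYP-D3(BJ)/def2-SVP in the gas phase, and a barrier is counted from the separated molecules. The calculation gives a barrier of 12.0 kcal/mol in electronic energy above the separated molecules at ωB97M-V/def2-TZVP//B3LYP-D3(BJ)/def2-SVP in the gas phase. The blind forecast of 13.0 kcal/mol for the barrier in electronic energy above the separated molecules at ωB97M-V/def2-TZVP//B3LYP-D3(BJ)/def2-SVP in the gas phase was 1.0 kcal/mol too high, which counts as a hit.

From the bare electronic energy the account moves through the other kinds of energy. The saddle point then carries a barrier of 13.0 kcal/mol in electronic energy with zero-point energy above the separated molecules at ωB97M-V/def2-TZVP//B3LYP-D3(BJ)/def2-SVP in the gas phase. Next comes a barrier of 12.3 kcal/mol in enthalpy above the separated molecules at ωB97M-V/def2-TZVP//B3LYP-D3(BJ)/def2-SVP in the gas phase. The step then shows a barrier of 24.1 kcal/mol in free energy (harmonic, 1 atm) above the separated molecules at ωB97M-V/def2-TZVP//B3LYP-D3(BJ)/def2-SVP in the gas phase. Going from electronic energy to free energy (harmonic, 1 atm) at B3LYP-D3(BJ)/def2-SVP in the gas phase raises the barrier, counted from the separated molecules, by 12.1 kcal/mol. A different treatment of the low modes gives a barrier of 24.7 kcal/mol in free energy (low modes after Grimme, 1 atm) above the separated molecules at ωB97M-V/def2-TZVP//B3LYP-D3(BJ)/def2-SVP in the gas phase.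

The last setting is the standard state. The standard state of a free energy for dissolved species is a fixed reference concentration of each species in place of a fixed pressure. The molar scale brings a barrier of 22.3 kcal/mol in free energy (harmonic, 1 M) above the separated molecules at ωB97M-V/def2-TZVP//B3LYP-D3(BJ)/def2-SVP in the gas phase, and next to it stands a barrier of 22.8 kcal/mol in free energy (low modes after Grimme, 1 M) above the separated molecules at ωB97M-V/def2-TZVP//B3LYP-D3(BJ)/def2-SVP in the gas phase.

What remains is where the step leads. The step has a reaction energy of -36.0 kcal/mol in electronic energy between the minima at the two ends of the path at B3LYP-D3(BJ)/def2-SVP in the gas phase. The path shows a reaction energy of -44.9 kcal/mol in electronic energy between the minima at the two ends of the path at ωB97M-V/def2-TZVP//B3LYP-D3(BJ)/def2-SVP in the gas phase. The two sides have a reaction energy of -51.5 kcal/mol in electronic energy between the separate, relaxed molecules of the two sides at ωB97M-V/def2-TZVP//B3LYP-D3(BJ)/def2-SVP in the gas phase. The blind forecast of -37.0 kcal/mol for the reaction energy in electronic energy between the separate, relaxed molecules of the two sides at ωB97M-V/def2-TZVP//B3LYP-D3(BJ)/def2-SVP in the gas phase was 14.5 kcal/mol too high.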